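In `C[CH:7]=[N+:9]=[CH-:3].N[CH:5]=O>>C[CH:7]([N:9]=[CH2:3])[C:5](N)=O` the bonds to be made are C3-H5 and C7-C5, and the bond to be broken is C5-H5. In this step, as in every member of its class, a carbon-carbon bond forms, a carbon-hydrogen bond forms, a carbon-hydrogen bond breaks and a carbon-nitrogen double bond becomes a single bond; the members are steps that start from two molecules, all from a public data set and recomputed here. Membership goes by the changing bonds and by which of them share an atom, not by what else the molecules bear; the largest member has 9 non-hydrogen atoms.

One reactant, `[CH-:3]=[N+:9]=[CH:7]C`, is a chain of three heavy atoms, C7, N9 and C3, joined by two double bonds. N9 carries a formal positive charge and C3 a formal negative charge. C7 bears a methyl group and one hydrogen, and C3 bears one hydrogen. The other reactant, `N[CH:5]=O`, is formamide, in which C5 bears H5, an amino group and a doubly bonded oxygen. The two carbons that become joined, C7 and C5, stand in different molecules, and so do C3 and H5. C7-N9 drops to a single bond. The product, `[CH2:3]=[N:9][CH:7](C)[C:5](N)=O`, is a primary amide with no formal charge on any atom. C7 now bears the methyl group, one hydrogen, N9 and the amide carbon C5. C5 has the bond to C7 in place of its bond to H5. C3 is now a methylene end, with the former H5 as its second hydrogen.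

In this class two molecules meet at the saddle point; its barriers here are measured from the separated molecules, at B3LYP-D3(BJ)/def2-SVP, on that level's own geometries and harmonic frequencies, each gas ideal at 1 atm, 298.15 K. A free energy of activation holds more than the electronic barrier: the changes in zero-point energy and thermal enthalpy, and the entropy change times minus the temperature. A correction of +11.5 kcal/mol leads from this step's barrier of 19.4 kcal/mol in electronic energy to 30.9 kcal/mol in free energy. At the saddle point the two partners travel and tumble as one body; the free motion that is lost shows in the entropy term, +12.8 kcal/mol by itself. +9.7 kcal/mol is the median correction over 47 of the class's steps, and +8.0 kcal/mol to +11.7 kcal/mol holds four in five of them; the step told here lies inside that range. For a further step of the class: its electronic barrier plus 9.7 kcal/mol, margin 2.0 kcal/mol: enough in at least four of five counted steps. On this step the rule predicts 29.1 kcal/mol, the calculation finds 30.9 kcal/mol, 1.8 kcal/mol away, inside the margin.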